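What has to happen to the bonds in `CC(=O)c1ccc(/[C:6](=[CH:2]/[C:1](C)=[O:5])[CH3:4])cc1>>CC(=O)c1ccc([C:6](/[CH:2]=[C:1](/C)[OH:5])=[CH2:4])cc1`, and how much does its barrier depend on the way it is calculated?

The bond to make is H4-O5 and the bond to break is H4-C4. As drawn, from left to right, this step is a [1,5] sigmatropic shift of hydrogen from a methyl group, cis to the carbonyl group, to the oxygen of an enone or enal, giving a dienol.

Start at the carbonyl end of the reactant. O5 is a ketone oxygen, doubly bonded to C1, and C1 also bears a methyl group and is joined to C2. C2 carries one hydrogen and is doubly bonded to C6, so O5, C1, C2 and C6 make up the enone. C6 bears C4, the methyl carbon that holds H4, and a benzene ring. That ring has a second substituent, an acetyl group para to C6. Between the atom that gives up H4 and the atom that receives it stand three carbons: C6, C2 and C1. Along this chain the drawn bonds change places. C4-C6 rises to a double bond. C6-C2 drops to a single bond. C2-C1 rises to a double bond. C1-O5 drops to a single bond. The product is new at its two ends: C4 is now a methylene end on C6, and O5, with the former H4 on it, is a hydroxyl group on C1.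

On geometries from B3LYP-D3(BJ)/def2-SVP throughout: electronic energies in the gas phase, with barriers from the reactant at its lowest located minimum. 26.7 kcal/mol at B3LYP/def2-SVP, 26.4 kcal/mol at B3LYP-D3(BJ)/def2-SVP: this step's barrier moves by -0.3 kcal/mol between the two. The 225 steps of its class computed alike show -0.3 kcal/mol in the median for that change, eight of ten between -0.6 kcal/mol and +0.2 kcal/mol: this step lies inside that span. Little comes from the class's median move, -0.3 kcal/mol, so look to the allowance; for a next step computed alike expect the barrier at B3LYP-D3(BJ)/def2-SVP within 0.5 kcal/mol of its barrier at B3LYP/def2-SVP plus the class's median: eight of ten or more of the steps counted came within the allowance. Before anything is added, this step's two barriers stand 0.3 kcal/mol apart; after the median is added the sum, 26.4 kcal/mol, stands 0.0 kcal/mol away, within the allowance. This step is itself among the 225 steps counted.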